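`Cl[C:1]1=[CH:4]CC[CH:9]=[CH:7]1.[CH2:8]=[O:3]`

A chlorine atom stands on C1, next to the reacting carbon C4, in the step `Cl[C:1]1=[CH:4]CC[CH:9]=[CH:7]1.[CH2:8]=[O:3]>>Cl[C:1]1=[CH:7][C@@H:9]2CC[C@H:4]1[O:3][CH2:8]2`. The step drawn here, read from left to right, is a hetero-Diels-Alder reaction of a diene with a heterodienophile.

What does each molecule bring? The ring molecule `Cl[C:1]1=[CH:4]CC[CH:9]=[CH:7]1` is a six-membered carbon ring with two double bonds. One double bond joins C1 and C4, the other joins C7 and C9, and the single bond C7-C1 links the two into a conjugated chain of four carbons. The partner `[CH2:8]=[O:3]` is formaldehyde, with a double bond between C8 and O3.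

What sits at the reacting atoms? C4 and C9 are the two ends of the chain. Each bears one hydrogen and one methylene group of the ring, and these two methylene groups are bonded to each other. The inner carbon C7 bears one hydrogen, and the inner carbon C1 bears the chlorine. In the partner, C8 bears two hydrogens, and O3 bears nothing further.

Which bonds change? Two bonds form: C9-C8 joins the carbon end of the partner to one end of the chain, and C4-O3 joins its oxygen end to the other. The oxygen therefore goes to the end next to the carbon with the chlorine. C9-C7, C1-C4 and C8-O3 each drop to a single bond, and C7-C1 rises to a double bond.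

What is new in the product? The structure `Cl[C:1]1=[CH:7][C@@H:9]2CC[C@H:4]1[O:3][CH2:8]2` holds a new six-membered ring of five carbons and one oxygen, bridged by the two methylene groups. C4 now bears the oxygen, C9 bears the new methylene group, and the chlorine stays on a carbon of the new double bond.

Counted from the separated molecules: electronic energies, gas phase, geometries from B3LYP-D3(BJ)/def2-SVP throughout. This step's barrier is 22.6 kcal/mol at B3LYP/def2-SVP and 16.3 kcal/mol at B3LYP-D3(BJ)/def2-SVP: it moves by -6.3 kcal/mol. Eight of ten of the 638 steps of its class computed alike show a move between -8.9 kcal/mol and -6.0 kcal/mol, with a median of -7.2 kcal/mol: this step lies inside that span. In eight of ten or more of these steps the class's median, added to the barrier at B3LYP/def2-SVP, gave the barrier at B3LYP-D3(BJ)/def2-SVP to within 1.7 kcal/mol: on a next step of the class computed alike allow for that much. For this step the sum is 15.4 kcal/mol and the barrier at B3LYP-D3(BJ)/def2-SVP 16.3 kcal/mol: 0.9 kcal/mol apart, within the allowance.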